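`C[N-:6][N+:4]#[C:9]C(F)(F)F.C[C:5](C)=[CH:3]OC(F)(F)F>>C[N:6]1[N:4]=[C:9](C(F)(F)F)[C:5](C)(C)[C@H:3]1OC(F)(F)F`

`C[N-:6][N+:4]#[C:9]C(F)(F)F.C[C:5](C)=[CH:3]CC#N>>C[N:6]1[N:4]=[C:9](C(F)(F)F)[C:5](C)(C)[C@H:3]1CC#N`

As drawn, from left to right, either reaction is a 1,3-dipolar cycloaddition of a nitrile imine to an alkene.

Both reactions start from the same nitrile imine. In it, a methyl group sits on N6, N4 is the central nitrogen, and C9 carries a trifluoromethyl group. Both alkenes also share one end: C5 carries two methyl groups and is double-bonded to C3, which carries one hydrogen. The same two bonds form in each reaction. C9-C5 joins the carbon end of the nitrile imine to the dimethyl-substituted alkene carbon, and N6-C3 joins its nitrogen end to the other alkene carbon. No bond breaks. C5-C3 drops to a single bond, and C9-N4 drops to a double bond.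

The two members differ in one group, and it sits directly on C3, an atom of the new N6-C3 bond. In the trifluoromethoxy member, C3 carries an oxygen, and that oxygen carries a trifluoromethyl group. In the cyanomethyl member, C3 carries a methylene carbon, and that carbon carries a cyano group.

Each product is a ring of five atoms, running N6, N4, C9, C5, C3 and back to N6. The ring carbon C5 holds the two methyl groups, and the ring carbon C3 holds its hydrogen and the group that marks the member.

For either member a barrier is the height above the separated molecules; gaps of 1.0 kcal/mol or less are left uncalled; the numbers compared are electronic energies in the gas phase; each structure is the one optimised at B3LYP-D3(BJ)/def2-SVP, whatever the level of its energy.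

The trifluoromethoxy member's barrier stands at 11.6 kcal/mol and the cyanomethyl member's at 7.9 kcal/mol at M06-2X/def2-TZVP: the cyanomethyl member has the lower barrier, by 3.7 kcal/mol.

The barriers at ωB97M-V/def2-TZVP are 9.5 kcal/mol for the trifluoromethoxy member and 6.2 kcal/mol for the cyanomethyl member: the cyanomethyl member has the lower barrier, by 3.3 kcal/mol.

From M06-2X/def2-TZVP to ωB97M-V/def2-TZVP the trifluoromethoxy member's barrier moves by -2.1 kcal/mol and the cyanomethyl member's by -1.7 kcal/mol: the gap (the cyanomethyl member's barrier less the trifluoromethoxy member's) goes from -3.7 kcal/mol to -3.3 kcal/mol and so moves by 0.4 kcal/mol.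

Across 113 counted pairs of 141 reactions in this class, the median size of a barrier's move is 1.5 kcal/mol, that of a gap's move 0.2 kcal/mol; 0.3 kcal/mol or less is the move of eight gaps in ten; 80 of the pairs have a gap that is called at M06-2X/def2-TZVP: at ωB97M-V/def2-TZVP the order is kept in 79 of these, turned round in none and too close to call in 1; this pair is one of those counted.

Where a further pair of the class comes in, the gap at M06-2X/def2-TZVP carries over to ωB97M-V/def2-TZVP as it is, within 0.3 kcal/mol in eight cases of ten; a single barrier is another matter: its median move, 1.5 kcal/mol, is at least twice the gap's, 0.2 kcal/mol; these numbers are on the change of level alone, not on how true either level is.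

Here the gap moves by 0.4 kcal/mol, which is beyond the allowance of 0.3 kcal/mol; the order of the two holds, with the cyanomethyl member the lower at M06-2X/def2-TZVP as at ωB97M-V/def2-TZVP.

How often such an estimate holds was counted on some computed cases of the class; for further cases it may hold less often.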